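`F[C:1]1=[C:5](c2ccccc2)[C@@H:7]2CC[C@H:4]1[C:3]2=[O:8]`

A: Two bonds have to break, C4-C3 and C7-C3, in `F[C:1]1=[C:5](c2ccccc2)[C@@H:7]2CC[C@H:4]1[C:3]2=[O:8]>>[O+:8]#[C-:3].F[C:1]1=[CH:4]CC[CH:7]=[C:5]1c1ccccc1`. The step drawn here, read from left to right, is a cheletropic loss of carbon monoxide from a cyclic ketone to a diene.

B: Walk me through the structure. What holds C3 in place?

A: The carbonyl carbon C3 carries O8 and is joined to C4 and C7. A double bond runs between C1, which bears the fluorine, and C5, which bears the phenyl group. The two methylene carbons linking C4 and C7 take no part in the drawn changes.

B: And once C3 has gone?

A: C3 departs with O8 as carbon monoxide. C1-C5 drops to a single bond, C4-C1 rises to a double bond, C5-C7 rises to a double bond, and C3-O8 rises to a triple bond. The diene `FC1=CCCC=C1c1ccccc1` keeps a six-membered ring, with the fluorine and the phenyl group on neighbouring carbons.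

B: What is still open, then? How high is the saddle point, and from where do we count it? Does the number move with the level? What does a continuum solvent do to it? Where does the step end?

A: What follows is electronic energy at ωB97M-V/def2-TZVP on geometries from B3LYP-D3(BJ)/def2-SVP in the gas phase, with each barrier counted from the reactant at its lowest located minimum, wherever nothing else is named. The step has a barrier that comes to 38.1 kcal/mol in electronic energy above the reactant at its lowest located minimum at ωB97M-V/def2-TZVP//B3LYP-D3(BJ)/def2-SVP in the gas phase.

B: One molecule goes in, and there is no pair of partners here. What about the minimum at the reactant end of the path?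

A: Counted from that point, the step has a barrier that comes to 38.1 kcal/mol in electronic energy above the minimum at the reactant end of the path at ωB97M-V/def2-TZVP//B3LYP-D3(BJ)/def2-SVP in the gas phase.

B: And other levels on the same geometries?

A: The barrier in electronic energy above the reactant at its lowest located minimum in the gas phase, always with the saddle point and the minima on both sides as optimised at B3LYP-D3(BJ)/def2-SVP, comes to 35.6 kcal/mol at B3LYP-D3(BJ)/def2-SVP, 35.1 kcal/mol at B3LYP/6-31G(d), 35.5 kcal/mol at M06-2X/def2-TZVP and 38.1 kcal/mol at ωB97M-V/def2-TZVP.

B: Take each shift against the level of the geometries.

A: Set against B3LYP-D3(BJ)/def2-SVP, B3LYP/6-31G(d)//B3LYP-D3(BJ)/def2-SVP moves the barrier, counted from the reactant at its lowest located minimum, by 0.5 kcal/mol: the two values count as about the same; both barriers are in electronic energy in the gas phase. Set against B3LYP-D3(BJ)/def2-SVP, M06-2X/def2-TZVP//B3LYP-D3(BJ)/def2-SVP moves the barrier, counted from the reactant at its lowest located minimum, by 0.1 kcal/mol: the two values count as about the same; both barriers are in electronic energy in the gas phase.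

B: Now the continuum models. What happens with the first solvent?

A: At B3LYP-D3(BJ)/def2-SVP, in electronic energy, a conductor-like polarizable continuum model of acetonitrile in place of the gas phase raises the barrier, counted from the reactant at its lowest located minimum, by 1.2 kcal/mol. At B3LYP-D3(BJ)/def2-SVP, in electronic energy, the SMD (solvation model based on density) continuum model of acetonitrile in place of the gas phase raises the barrier, counted from the reactant at its lowest located minimum, by 2.0 kcal/mol.

B: And with the second solvent?

A: At B3LYP-D3(BJ)/def2-SVP, in electronic energy, a conductor-like polarizable continuum model of toluene in place of the gas phase moves the barrier, counted from the reactant at its lowest located minimum, by 0.7 kcal/mol: the two values count as about the same. At B3LYP-D3(BJ)/def2-SVP, in electronic energy, the SMD (solvation model based on density) continuum model of toluene in place of the gas phase raises the barrier, counted from the reactant at its lowest located minimum, by 1.7 kcal/mol.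

B: Where does the step lead?

A: The step shows a reaction energy that comes to 5.7 kcal/mol in electronic energy between the minima at the two ends of the path at ωB97M-V/def2-TZVP//B3LYP-D3(BJ)/def2-SVP in the gas phase. The path gives a reaction energy that comes to 8.8 kcal/mol in electronic energy between the minima at the two ends of the path at B3LYP-D3(BJ)/def2-SVP in the gas phase.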